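`N#CC[CH:5]=[CH2:2].Fc1c(F)c(F)c([C:4](=[O:6])[O:9][OH:8])c(F)c1F>>N#CC[C@@H:5]1[CH2:2][O:8]1.Fc1c(F)c(F)c([C:4]([OH:6])=[O:9])c(F)c1F`

`N#CC[CH:5]=[CH2:2].C1CCC([C:4](=[O:6])[O:9][OH:8])C1>>N#CC[C@@H:5]1[CH2:2][O:8]1.C1CCC([C:4]([OH:6])=[O:9])C1`

The two reactions drawn here belong to one class: read from left to right, each is an epoxidation of an alkene by a peracid (the Prilezhaev reaction).

The two reactions differ at one position, the group on C4 of the peracid: pentafluorophenyl in the pentafluorophenyl member, cyclopentyl in the cyclopentyl member. The pentafluorophenyl group is a six-membered carbon ring with a fluorine atom on five of its carbons, the sixth being the point of attachment; the cyclopentyl group is a saturated five-membered carbon ring, attached through one ring carbon. Both members share the same alkene, allyl cyanide, whose double bond C2-C5 joins a terminal methylene carbon, C2, to C5, which bears the cyanomethyl group. In both peracids, C4 is joined to a carbonyl oxygen, O6, and to O9, which is linked through a peroxide bond to O8, and O8 bears H8. Two bonds break: O8-O9 and O8-H8. Three form: C2-O8, C5-O8 and H8-O6. C2-C5 drops to a single bond, C4-O6 drops to a single bond, and O9-C4 rises to a double bond. The varied group is attached to C4, an atom that neither gains nor loses a bonded partner. C4 stands next to O6 and O9, which do. O8 closes an epoxide on C2 and C5, the same product in both members. The other product is a carboxylic acid, with the former H8 on O6 and with O9 as its carbonyl oxygen: pentafluorobenzoic acid in the pentafluorophenyl member, cyclopentanecarboxylic acid in the cyclopentyl member.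

At 1.0 kcal/mol or less a gap counts as too close to call; both levels are asked on one set of geometries, optimised at B3LYP-D3(BJ)/def2-SVP; for either member a barrier is the height above the separated molecules; the numbers compared are electronic energies in the gas phase.

At B3LYP-D3(BJ)/def2-SVP the calculation gives 13.4 kcal/mol for the pentafluorophenyl member and 15.8 kcal/mol for the cyclopentyl member; the gap is 2.4 kcal/mol, and the lower barrier is the pentafluorophenyl member's.

The pentafluorophenyl member's barrier stands at 14.7 kcal/mol and the cyclopentyl member's at 17.9 kcal/mol at B3LYP-D3(BJ)/def2-TZVP; between the two lies a gap of 3.2 kcal/mol, the pentafluorophenyl member being the lower.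

The pentafluorophenyl member's barrier moves by +1.3 kcal/mol from B3LYP-D3(BJ)/def2-SVP to B3LYP-D3(BJ)/def2-TZVP, the cyclopentyl member's by +2.1 kcal/mol; the gap, the cyclopentyl member's barrier less the pentafluorophenyl member's, goes from +2.4 kcal/mol to +3.2 kcal/mol: a move of 0.8 kcal/mol.

Over 551 counted pairs, made of 404 reactions of this class, a single barrier moves by a median of 1.8 kcal/mol, the gap of a pair by a median of 0.5 kcal/mol, signs left aside; eight of ten gaps keep within 1.0 kcal/mol; counted over the 390 pairs whose gap is called at B3LYP-D3(BJ)/def2-SVP: the same order at B3LYP-D3(BJ)/def2-TZVP in 355, the other order in none, too close to call in 35; the count holds this pair too.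

When a further pair of the class is taken up, what the gap is at B3LYP-D3(BJ)/def2-SVP serves as the estimate at B3LYP-D3(BJ)/def2-TZVP, and 1.0 kcal/mol is what eight of ten keep within; against a gap's 0.5 kcal/mol, a barrier's own median move is 1.8 kcal/mol: twice as much or more; these numbers are on the change of level alone, not on how true either level is.

For this pair the gap's move is 0.8 kcal/mol: within the 1.0 kcal/mol of eight in ten; the order of the two holds, with the pentafluorophenyl member the lower at B3LYP-D3(BJ)/def2-SVP as at B3LYP-D3(BJ)/def2-TZVP.

How often such an estimate holds was counted on some computed cases of the class; for further cases it may hold less often.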